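At the reactant end of the path two molecules lie side by side with all their bonds as drawn. One is `CC(=O)[C:5]#[N+:6][O-:8]`, a chain in which the acetyl group sits on C5, C5 is triply bonded to N6, and N6 carries the formal positive charge next to the negatively charged O8. The other is `N#C[C:1]1=[CH:2]CCC1=O`, a five-membered carbon ring with a ketone, in which C1 bears the cyano group and is doubly bonded to C2, a carbon with one hydrogen.

What has to happen to reach `CC(=O)[C:5]1=[N:6][O:8][C@@H:2]2CCC(=O)[C@:1]12C#N`? Two bonds form: C5-C1 is a new bond, and O8-C2 is a new bond. In the drawn structures C5-N6 drops to a double bond and C1-C2 drops to a single bond. C1 ends up as a carbon with four carbon neighbours, shared by the old ring and the new one, and C2 ends up attached to oxygen. The reacting atoms C1, C2, O8, N6 and C5 close a ring of five atoms at the transition state.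

Three things are open. How many stages does the path have? Where on it does the transition state lie? How high is the barrier?

To follow the new bonds, a convention is needed: the charges are IAO charges and the bond orders are of Wiberg's kind, in the IAO basis. For the energies, what follows is electronic energy at B3LYP-D3(BJ)/def2-SVP in the gas phase wherever nothing else is named, with each barrier counted from the complex of the two partners.

The place to look at the start is the pair of gaps between the two molecules, from C5 to C1 and from O8 to C2. In the calculation, 1% into the stretch of the path in which the bonds change, the electronic energy at B3LYP-D3(BJ)/def2-SVP in the gas phase stands at 6.5 kcal/mol above the complex of the two partners; C5-C1 is 2.71 Å long (bond order 0.03), O8-C2 is 2.50 Å long (0.07).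

How many stages are there? On this, the path has a single stage.

Where does the top of the climb stand? Along the computed path, the transition state lies at 46% of the stretch of the path in which the bonds change, and judged by how far the bond changes have come, the transition state is early.

How far along does each new bond pass the midpoint of its own change? For the carbon-carbon contact, C5-C1 reaches half of its change at 60% of the stretch of the path in which the bonds change. For the oxygen-carbon contact, O8-C2 reaches half of its change at 55% of that stretch.

How high is the top? The path's own energy profile yields a 17.1 kcal/mol barrier in electronic energy above the complex of the two partners at B3LYP-D3(BJ)/def2-SVP in the gas phase. A second evaluation on the same geometries comes out as a 19.3 kcal/mol barrier in electronic energy above the complex of the two partners at ωB97M-V/def2-TZVP//B3LYP-D3(BJ)/def2-SVP in the gas phase.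

What remains is the product end, where the thing to inspect is again the two contacts that tie the molecules into the bicyclic skeleton, and where the energy stands relative to the starting complex. Close to the end of the stretch, 96% into the stretch of the path in which the bonds change, the electronic energy at B3LYP-D3(BJ)/def2-SVP in the gas phase stands at 12.3 kcal/mol below the complex of the two partners; C5-C1 is 1.68 Å long (bond order 0.85), O8-C2 is 1.54 Å long (0.85).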